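In `CC(=O)N1[CH2:6][CH:2]=[C:4](CC(C)C)[CH2:5]1>>CC(=O)n1[cH:6][cH:2][c:4](CC(C)C)[cH:5]1.[H][H]`, an acetyl group sits on the ring nitrogen, and that nitrogen is bonded to both C5 and C6. C5 carries H5 and stands next to C4, which bears the isobutyl group; C6 carries H6 and stands next to C2, which bears a single hydrogen. C2 and C4 are the two ring carbons joined by the double bond of the reactant, `CC(=O)N1CC=C(CC(C)C)C1`. The two reacting hydrogens therefore sit on the two ring carbons that flank the nitrogen.

The step drawn here, read from left to right, is a loss of dihydrogen from a five-membered ring (a 1,4-elimination across the ring).

Reading the two sides against each other, H6-H5 forms, while H6-C6 and C5-H5 break, and the two hydrogens leave as `[H][H]`. The ring that remains belongs to `CC(=O)n1[cH:6][cH:2][c:4](CC(C)C)[cH:5]1`, in which C6-C2 and C4-C5 rise to double bonds and C2-C4 drops to a single bond. The acetyl and isobutyl groups keep their places. How high is the barrier of this step, what separates the two sides in energy, and by how much do these numbers differ from level to level? The saddle point and the minima on both sides were optimised at B3LYP-D3(BJ)/def2-SVP; each other level is a single point on those geometries.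

The setting, unless another is named: electronic energy, B3LYP-D3(BJ)/def2-SVP, the gas phase, with a barrier measured from the reactant at its lowest located minimum. The optimisation level itself gives a 58.4 kcal/mol barrier at B3LYP-D3(BJ)/def2-SVP in the gas phase, in electronic energy, above the reactant at its lowest located minimum. A single point in the same basis set comes to a 59.9 kcal/mol barrier at B3LYP/def2-SVP//B3LYP-D3(BJ)/def2-SVP in the gas phase, in electronic energy, above the reactant at its lowest located minimum. A single point in the other basis set returns a 59.3 kcal/mol barrier at B3LYP-D3(BJ)/def2-TZVP//B3LYP-D3(BJ)/def2-SVP in the gas phase, in electronic energy, above the reactant at its lowest located minimum.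

Now the two sides of the step. The optimisation level gives a reaction energy of 16.7 kcal/mol at B3LYP-D3(BJ)/def2-SVP in the gas phase, in electronic energy, between the separate, relaxed molecules of the two sides. The single point in the same basis set comes to a reaction energy of 14.8 kcal/mol at B3LYP/def2-SVP//B3LYP-D3(BJ)/def2-SVP in the gas phase, in electronic energy, between the separate, relaxed molecules of the two sides. The single point in the other basis set returns a reaction energy of 15.4 kcal/mol at B3LYP-D3(BJ)/def2-TZVP//B3LYP-D3(BJ)/def2-SVP in the gas phase, in electronic energy, between the separate, relaxed molecules of the two sides.

Each remaining number is a shift of the barrier, taken against the optimisation level and in the same order of levels. At B3LYP-D3(BJ)/def2-SVP, in electronic energy, the D3(BJ) dispersion term lowers the barrier, counted from the reactant at its lowest located minimum, by 1.5 kcal/mol. The change of basis set comes next: going from B3LYP-D3(BJ)/def2-SVP to B3LYP-D3(BJ)/def2-TZVP//B3LYP-D3(BJ)/def2-SVP, in electronic energy in the gas phase, moves the barrier, counted from the reactant at its lowest located minimum, by 0.9 kcal/mol: the two values count as about the same.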